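Student: How high is the barrier when the methoxy oxygen and a ring oxygen swap carbons in `COC1OOC1O`, and how close can one come to it from the drawing alone?

Let us begin with what the forecaster could see, and what not. It had the two structures, the list of bonds that change, the level and the medium. It had no number from the calculation. The labelled reaction is `C[O:9][CH:7]1O[O:4][CH:6]1O>>C[O:9][CH:6](O)[CH:7]1O[O:4]1`. In the starting molecule, C6 and C7 are neighbours in a ring of four atoms that also holds two oxygens joined to each other. C7 carries the methoxy oxygen O9, and C6 carries a hydroxyl group and the ring oxygen O4. In the product, O4 sits on C7 and the ring has three atoms, while C6 carries both the hydroxyl group and the methoxy group. Two bonds break, C7-O9 and C6-O4. Two bonds form, C7-O4 and C6-O9. The reacting atoms C6, C7, O4 and O9 make up a ring of four atoms at the transition state.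

Now the reasoning from the drawing. The forecaster pictured a double shift across the bond between C6 and C7, in which each oxygen would pass through a bridging position between the two carbons. It reasoned that no stabilised intermediate would be available, so the electrons would have to reorganise in one cyclic motion. The forecaster judged such an exchange to be costly, and it thought that the oxygen lone pairs nearby could soften the cost only somewhat. It expected the reaction energy to be small, so the barrier should come almost entirely from the bridged geometry. On the position, the forecaster argued that coupled migrations with a small reaction energy should put the saddle point midway. It expected the two forming bonds to be stretched to the same partial length.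

With that said, we can turn to the optimised saddle point, starting with the geometry. For the bond that closes the three-membered ring, the optimised structure has C7-O4 at 1.87 Å at the transition state, and the forecast of 1.95 Å for C7-O4 was 0.08 Å too long, which counts as a hit. The migrating methoxy oxygen comes next: the saddle point shows C6-O9 at 1.91 Å. Here the forecast of 1.95 Å for C6-O9 was 0.04 Å too long, which counts as a hit. The two breaking bonds can be set side by side, and C7-O9 at the transition state, 1.71 Å, is shorter than C6-O4, 2.36 Å. The structure carries a single imaginary frequency of 664i cm-1, which marks it as a true saddle point.

How far has each bond come? A word on terms: by bond order is meant the Wiberg bond order in the IAO basis, by charge the IAO charge, at B3LYP-D3(BJ)/def2-SVP. Among the breaking bonds, C6-O4 has made 86% of its change in bond order at the transition state, whereas C7-O9 has made 50% of its change in bond order. Among the forming bonds, C7-O4 has made 28% of its change in bond order, and C6-O9 has made 38% of its change in bond order. Averaging over them, the four forming and breaking bonds have made 51% of their change in bond order on average. As to where the saddle point lies between the two ends, the blind forecast that the transition state would be central holds: the transition state is central.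

That leaves the energy, which was your question. The convention is this: barriers are counted from the minimum at the reactant end of the path; unless something else is named they are given in electronic energy, in the gas phase, at ωB97M-V/def2-TZVP//B3LYP-D3(BJ)/def2-SVP. The two ends of the path are separated by a reaction energy in electronic energy between the minima at the two ends of the path at ωB97M-V/def2-TZVP//B3LYP-D3(BJ)/def2-SVP in the gas phase that comes to 2.7 kcal/mol. For the climb itself there are three functionals to look at. On the geometry's own level the calculation finds a 69.2 kcal/mol barrier in electronic energy above the minimum at the reactant end of the path at B3LYP-D3(BJ)/def2-SVP in the gas phase. A second functional yields a 75.3 kcal/mol barrier in electronic energy above the minimum at the reactant end of the path at M06-2X/def2-TZVP//B3LYP-D3(BJ)/def2-SVP in the gas phase. The third result is a 72.4 kcal/mol barrier in electronic energy above the minimum at the reactant end of the path at ωB97M-V/def2-TZVP//B3LYP-D3(BJ)/def2-SVP in the gas phase. Against that number, the blind forecast of 55.0 kcal/mol for the barrier in electronic energy above the minimum at the reactant end of the path at ωB97M-V/def2-TZVP//B3LYP-D3(BJ)/def2-SVP in the gas phase was 17.4 kcal/mol too low.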